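`CC(C)(C)/[C:9]([CH+][CH:7]=[CH2:6])=[CH:5]\F`

In the open cation, C5 carries a fluorine atom and one hydrogen, and its neighbour C9 carries a tert-butyl group. C5 is doubly bonded to C9. At the other end of the chain, C6 is a methylene end, doubly bonded to C7. Between C9 and C7 stands one unlabelled carbon, and that carbon bears the formal positive charge. The chain thus has five carbons, with C5 and C6 as its two ends. The step as drawn is `CC(C)(C)/[C:9]([CH+][CH:7]=[CH2:6])=[CH:5]\F>>CC(C)(C)[C:9]1=C[CH+:7][CH2:6][C@H:5]1F`. The new bond C6-C5 forms between the two chain ends. C6-C7 drops to a single bond, and C9-C5 drops to a single bond in the same step. The drawn product contains a five-membered ring. In that product the formal positive charge stands on C7, C9 is doubly bonded to the unlabelled carbon, and C5 is drawn as a stereocentre. The step drawn here, read from left to right, is a 4 pi electrocyclic ring closure of a pentadienyl cation.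

How high is the saddle point on the way to that ring? Which number does the same saddle point take in each kind of energy, and which at each level on the same geometries? Energies are given in electronic energy at ωB97M-V/def2-TZVP//B3LYP-D3(BJ)/def2-SVP in the gas phase, unless something else is named, and a barrier is counted from the reactant at its lowest located minimum. The closure has a 2.6 kcal/mol barrier in electronic energy above the reactant at its lowest located minimum at ωB97M-V/def2-TZVP//B3LYP-D3(BJ)/def2-SVP in the gas phase. The next kind of energy gives the same saddle point a 2.2 kcal/mol barrier in electronic energy with zero-point energy above the reactant at its lowest located minimum at ωB97M-V/def2-TZVP//B3LYP-D3(BJ)/def2-SVP in the gas phase. Next in line stands a 1.4 kcal/mol barrier in enthalpy above the reactant at its lowest located minimum at ωB97M-V/def2-TZVP//B3LYP-D3(BJ)/def2-SVP in the gas phase. The closure then shows a 3.7 kcal/mol barrier in free energy (harmonic, 1 atm) above the reactant at its lowest located minimum at ωB97M-V/def2-TZVP//B3LYP-D3(BJ)/def2-SVP in the gas phase. A different treatment of the vibrations leads to a 3.3 kcal/mol barrier in free energy (low modes after Grimme, 1 atm) above the reactant at its lowest located minimum at ωB97M-V/def2-TZVP//B3LYP-D3(BJ)/def2-SVP in the gas phase. A standard state fixes the reference concentration of a dissolved species, the one at which its free energy is quoted. With the harmonic treatment, the other standard state gives a 3.7 kcal/mol barrier in free energy (harmonic, 1 M) above the reactant at its lowest located minimum at ωB97M-V/def2-TZVP//B3LYP-D3(BJ)/def2-SVP in the gas phase. With the low modes after Grimme, it gives a 3.3 kcal/mol barrier in free energy (low modes after Grimme, 1 M) above the reactant at its lowest located minimum at ωB97M-V/def2-TZVP//B3LYP-D3(BJ)/def2-SVP in the gas phase.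

What happens when the geometries stay as they are and only the level of the energy changes? On the geometries optimised at B3LYP-D3(BJ)/def2-SVP, the saddle point's and those of the minima on both sides, the barrier in electronic energy above the reactant at its lowest located minimum in the gas phase comes to 4.6 kcal/mol at B3LYP-D3(BJ)/def2-SVP, 5.6 kcal/mol at B3LYP/6-31G(d), 2.5 kcal/mol at PBE0-D3(BJ)/def2-TZVP, 3.9 kcal/mol at ωB97X-D/def2-TZVP and 2.6 kcal/mol at ωB97M-V/def2-TZVP. How far does each level stand from the one that produced the geometries? First, in electronic energy in the gas phase, the change from B3LYP-D3(BJ)/def2-SVP to B3LYP/6-31G(d)//B3LYP-D3(BJ)/def2-SVP moves the barrier, counted from the reactant at its lowest located minimum, by 1.0 kcal/mol, which counts as about the same. Next, in electronic energy in the gas phase, the change from B3LYP-D3(BJ)/def2-SVP to PBE0-D3(BJ)/def2-TZVP//B3LYP-D3(BJ)/def2-SVP lowers the barrier, counted from the reactant at its lowest located minimum, by 2.1 kcal/mol. Finally, in electronic energy in the gas phase, the change from B3LYP-D3(BJ)/def2-SVP to ωB97X-D/def2-TZVP//B3LYP-D3(BJ)/def2-SVP moves the barrier, counted from the reactant at its lowest located minimum, by 0.7 kcal/mol, which counts as about the same.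

Where does the step lead? The closure has a reaction energy in electronic energy between the minima at the two ends of the path at B3LYP-D3(BJ)/def2-SVP in the gas phase that comes to -21.2 kcal/mol. The closure shows a reaction energy in electronic energy between the minima at the two ends of the path at ωB97M-V/def2-TZVP//B3LYP-D3(BJ)/def2-SVP in the gas phase that comes to -25.2 kcal/mol.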